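How high is the barrier of `Br[c:2]1[cH:7][cH:3]o[cH:9]1.FC(F)C[CH:1]=[O:4]>>FC(F)C[C@@H:1]1[C@@H:3]2O[C@@H:9]([C:2](Br)=[CH:7]2)[O:4]1`, and where does the step lead? In `Br[c:2]1[cH:7][cH:3]o[cH:9]1` the ring oxygen joins C3 and C9, the two ring carbons that take up new bonds. The bromine sits on C2, which is bonded to C9 and C7, and C7 bears a hydrogen and is bonded to C3. In `[O:4]=[CH:1]CC(F)F` the carbonyl carbon C1 is double-bonded to O4 and carries a methylene group ending in a difluoromethyl group. Two bonds form, C3-C1 and C9-O4. In the drawn product, C7-C2 rises to a double bond, C3-C7 drops to a single bond, C2-C9 drops to a single bond and C1-O4 drops to a single bond.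

The step drawn here, read from left to right, is a hetero-Diels-Alder reaction of a diene with a heterodienophile.

From these structures one would expect two costs. The forecaster reasoned that the furan ring would surrender its stabilisation and that the strong carbonyl pi bond would be lost. The forecaster judged the carbonyl weakly activated, since the fluorinated chain would offer an inductive pull and no conjugating acceptor. The forecaster concluded that these costs would weigh on the barrier. It reasoned that the two new bonds would largely pay for these losses, and that the reaction energy would come out negative.

The setting, unless another is named: electronic energy, ωB97M-V/def2-TZVP//B3LYP-D3(BJ)/def2-SVP, the gas phase, with a barrier measured from the separated molecules. The calculation gives a barrier of 23.2 kcal/mol in electronic energy above the separated molecules at ωB97M-V/def2-TZVP//B3LYP-D3(BJ)/def2-SVP in the gas phase. The blind forecast of 30.0 kcal/mol for the barrier in electronic energy above the separated molecules at ωB97M-V/def2-TZVP//B3LYP-D3(BJ)/def2-SVP in the gas phase lies 6.8 kcal/mol over the calculated value.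

The next question is what the level of theory does to this number. On the geometries optimised at B3LYP-D3(BJ)/def2-SVP, the saddle point's and those of the minima on both sides, the barrier in electronic energy above the separated molecules in the gas phase comes to 21.8 kcal/mol at B3LYP-D3(BJ)/def2-SVP, 24.5 kcal/mol at B3LYP-D3(BJ)/def2-TZVP, 21.2 kcal/mol at M06-2X/6-31G(d) and 23.2 kcal/mol at ωB97M-V/def2-TZVP. Two shifts are counted from the level that produced the geometries. Going from B3LYP-D3(BJ)/def2-SVP to B3LYP-D3(BJ)/def2-TZVP//B3LYP-D3(BJ)/def2-SVP, in electronic energy in the gas phase, raises the barrier, counted from the separated molecules, by 2.7 kcal/mol. Going from B3LYP-D3(BJ)/def2-SVP to M06-2X/6-31G(d)//B3LYP-D3(BJ)/def2-SVP, in electronic energy in the gas phase, moves the barrier, counted from the separated molecules, by 0.6 kcal/mol: the two values count as about the same.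

The last question is where the step leads. The step has a reaction energy that comes to 0.4 kcal/mol in electronic energy between the minima at the two ends of the path at ωB97M-V/def2-TZVP//B3LYP-D3(BJ)/def2-SVP in the gas phase. The path shows a reaction energy that comes to 5.8 kcal/mol in electronic energy between the minima at the two ends of the path at B3LYP-D3(BJ)/def2-SVP in the gas phase. The two sides have a reaction energy that comes to -2.8 kcal/mol in electronic energy between the separate, relaxed molecules of the two sides at ωB97M-V/def2-TZVP//B3LYP-D3(BJ)/def2-SVP in the gas phase. The blind forecast of -4.0 kcal/mol for the reaction energy in electronic energy between the separate, relaxed molecules of the two sides at ωB97M-V/def2-TZVP//B3LYP-D3(BJ)/def2-SVP in the gas phase lies 1.2 kcal/mol under the calculated value and counts as a hit.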